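Let us begin with the ring of atoms in which the bonds change, and put the step on the board: `CC(C)/[CH:8]=[S+:6]/[O-:3].CCCC[C:7]#[CH:9]>>CCCC[C:7]1=[CH:9][O:3][S:6][C@H:8]1C(C)C`. As drawn, from left to right, this step is a 1,3-dipolar cycloaddition of a sulfine (a thiocarbonyl oxide) to an alkyne. At the saddle point the reacting atoms form a ring of five: C8, S6, O3, C9 and C7.

Now we read the two sides. On the left, C8 carries the isopropyl group and a hydrogen and is double-bonded to S6, and S6 carries O3. S6 has the formal positive charge and O3 the formal negative one. In the alkyne, C7 bears the butyl chain, C9 bears a hydrogen, and the two are triple-bonded. Two bonds form, C8-C7 and O3-C9. C8-S6 drops to a single bond. The C7-C9 link, triple on the left, is a double bond in the product.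

The saddle point and the minima on both sides were optimised at B3LYP-D3(BJ)/def2-SVP, and each other level is a single point on those structures. How high is the barrier at the level of the optimisation, and what is the reaction energy? What do those two numbers become on the same structures with another functional, or with another basis set?

Energies are given in electronic energy at B3LYP-D3(BJ)/def2-SVP in the gas phase, unless something else is named, and a barrier is counted from the separated molecules. The calculation gives a 12.7 kcal/mol barrier in electronic energy above the separated molecules at B3LYP-D3(BJ)/def2-SVP in the gas phase. The step as a whole comes to a reaction energy of -65.2 kcal/mol in electronic energy between the separate, relaxed molecules of the two sides at B3LYP-D3(BJ)/def2-SVP in the gas phase.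

We keep the basis set and take another functional. Here we find a 12.3 kcal/mol barrier in electronic energy above the separated molecules at PBE0-D3(BJ)/def2-SVP//B3LYP-D3(BJ)/def2-SVP in the gas phase. For the step as a whole the counterpart is a reaction energy of -72.4 kcal/mol in electronic energy between the separate, relaxed molecules of the two sides at PBE0-D3(BJ)/def2-SVP//B3LYP-D3(BJ)/def2-SVP in the gas phase. Set against B3LYP-D3(BJ)/def2-SVP, PBE0-D3(BJ)/def2-SVP//B3LYP-D3(BJ)/def2-SVP moves the barrier, counted from the separated molecules, by 0.4 kcal/mol, which counts as about the same, both in electronic energy in the gas phase.

Now we hold on to that functional and take the other basis set. The single points yield a 20.0 kcal/mol barrier in electronic energy above the separated molecules at PBE0-D3(BJ)/def2-TZVP//B3LYP-D3(BJ)/def2-SVP in the gas phase. The step as a whole comes to a reaction energy of -53.9 kcal/mol in electronic energy between the separate, relaxed molecules of the two sides at PBE0-D3(BJ)/def2-TZVP//B3LYP-D3(BJ)/def2-SVP in the gas phase. Set against B3LYP-D3(BJ)/def2-SVP, PBE0-D3(BJ)/def2-TZVP//B3LYP-D3(BJ)/def2-SVP raises the barrier, counted from the separated molecules, by 7.3 kcal/mol, both in electronic energy in the gas phase. Outside that comparison, ωB97M-V/def2-TZVP, which benchmarks usually find more accurate, gives this step a barrier of 23.5 kcal/mol and a reaction energy of -51.8 kcal/mol on the same geometries.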